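Both reactions start from the same partner, `N#CC/N=C/c1ccccc1`, and both close a five-membered ring that holds nitrogen, carbon and sulfur. For the hydrogen member the step is drawn as `[CH:9]#[N+:3][S-:6].N#CC/[N:7]=[CH:8]/c1ccccc1>>N#CC[N:7]1[CH:9]=[N:3][S:6][C@H:8]1c1ccccc1`. C9-N7 and S6-C8 are the two new bonds, N7-C8 drops to a single bond, and C9-N3 drops from a triple to a double bond. What, then, is actually different? Only the other reactant: `[CH:9]#[N+:3][S-:6]` in one reaction, `FC(F)[C:9]#[N+:3][S-:6]` in the other. The one change is the group on C9, hydrogen in the first case and difluoromethyl in the second. C9 gains a bond in this step, C9-N7, and the change therefore sits directly on a reacting atom.

Three things have to be known before anything can be claimed. Does the group alter the barrier, and in which direction? Does its reach stop at the bond to C9, or does S6-C8 feel it as well? Does the end of the step alter too?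

An energy means little until its terms are stated: what follows is electronic energy at ωB97M-V/def2-TZVP on geometries from B3LYP-D3(BJ)/def2-SVP in the gas phase wherever nothing else is named, with each barrier counted from the separated molecules. On the barrier itself, from the hydrogen member to the difluoromethyl member the barrier in electronic energy above the separated molecules at ωB97M-V/def2-TZVP//B3LYP-D3(BJ)/def2-SVP in the gas phase goes down by 3.2 kcal/mol, from 2.4 kcal/mol to -0.8 kcal/mol.

A barrier is one number, and the structures still have to be examined. For the saddle points, by bond order is meant the Wiberg bond order in the IAO basis, by charge the IAO charge, at B3LYP-D3(BJ)/def2-SVP. A sceptic asks where on the path each one stands, and the transition state is early in both members.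

The group stands on C9. The bond to ask about next is C9-N7, then S6-C8. The calculation places C9-N7 at 2.03 Å and S6-C8 at 2.89 Å at the transition state of the hydrogen member, against C9-N7 at 2.03 Å and S6-C8 at 2.94 Å at the transition state of the difluoromethyl member. How do the two members compare at the atoms of the new bonds? The two members are about the same in the C9-N7 distance, the charge on S6, the charge on N7 and the charge on C8, all at the transition state. Does S6-C8 stand apart from that list? S6-C8 at the transition state of the hydrogen member, 2.89 Å, is shorter than that bond at the transition state of the difluoromethyl member, 2.94 Å.

And C9 itself, the atom that carries the group: what charge sits there? The charge on C9 at the transition state of the difluoromethyl member, 0.10 e, is more positive than that at the transition state of the hydrogen member, 0.00 e.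

Where does each step end? The reaction energy in electronic energy between the separate, relaxed molecules of the two sides at ωB97M-V/def2-TZVP//B3LYP-D3(BJ)/def2-SVP in the gas phase for the hydrogen member, -46.1 kcal/mol, is higher than that for the difluoromethyl member, -52.6 kcal/mol.

One check remains, for anyone unwilling to trust a single method: what do the barriers look like on the geometry's own terms? The barrier in electronic energy above the separated molecules at B3LYP-D3(BJ)/def2-SVP in the gas phase for the hydrogen member, -2.2 kcal/mol, is higher than that for the difluoromethyl member, -6.6 kcal/mol.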